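Start with what the drawing shows. In `Clc1ccccc1[N:5]=[N+:7]=[N-:9]` the azide hangs by N5 on a benzene ring, and the ring carbon next to the one that bears N5 carries a chlorine. N7 is the middle nitrogen with the formal positive charge, N9 the end nitrogen with the formal negative charge. In `C[C:6]#[C:3]Br` the triple bond C3-C6 has a bromine on C3 and a methyl group on C6. The product `C[c:6]1[n:9][n:7][n:5](-c2ccccc2Cl)[c:3]1Br` is a five-membered ring of three nitrogens and two carbons. To get there, N5-C3 forms and N9-C6 forms, so the carbon with the bromine ends up beside the nitrogen that bears the chlorophenyl group, and the methyl carbon beside N9.

What has to be known next? How high is the barrier of this ring closure, and how much energy is set free? And, since any such number belongs to a level of theory: how does the answer differ when the level is changed? A convention comes ahead of any number: unless something else is named, an energy here is an electronic energy at B3LYP-D3(BJ)/def2-SVP in the gas phase, and a barrier is counted from the separated molecules. The saddle point and the minima on both sides were optimised at B3LYP-D3(BJ)/def2-SVP, and every other level is a single point on those geometries.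

For the geometry's own level the calculation finds a barrier in electronic energy above the separated molecules at B3LYP-D3(BJ)/def2-SVP in the gas phase that comes to 14.0 kcal/mol. The matching release is a reaction energy in electronic energy between the separate, relaxed molecules of the two sides at B3LYP-D3(BJ)/def2-SVP in the gas phase that comes to -71.8 kcal/mol.

What part does the dispersion term play in this number? Here, at B3LYP-D3(BJ)/def2-SVP, in electronic energy, the D3(BJ) dispersion term lowers the barrier, counted from the separated molecules, by 7.7 kcal/mol. With the term left out, the single points yield a barrier in electronic energy above the separated molecules at B3LYP/def2-SVP//B3LYP-D3(BJ)/def2-SVP in the gas phase that comes to 21.6 kcal/mol, along with a reaction energy in electronic energy between the separate, relaxed molecules of the two sides at B3LYP/def2-SVP//B3LYP-D3(BJ)/def2-SVP in the gas phase that comes to -63.1 kcal/mol.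

What of the other basis set under the same bare functional? There one obtains a barrier in electronic energy above the separated molecules at B3LYP/6-31G(d)//B3LYP-D3(BJ)/def2-SVP in the gas phase that comes to 19.8 kcal/mol. Against the starting level, in electronic energy in the gas phase, the change from B3LYP-D3(BJ)/def2-SVP to B3LYP/6-31G(d)//B3LYP-D3(BJ)/def2-SVP raises the barrier, counted from the separated molecules, by 5.8 kcal/mol.

Now the two levels of the other family. One of them has a barrier in electronic energy above the separated molecules at ωB97X-D/def2-TZVP//B3LYP-D3(BJ)/def2-SVP in the gas phase that comes to 21.9 kcal/mol, and in electronic energy in the gas phase, the change from B3LYP-D3(BJ)/def2-SVP to ωB97X-D/def2-TZVP//B3LYP-D3(BJ)/def2-SVP raises the barrier, counted from the separated molecules, by 7.9 kcal/mol. Its reaction energy appears as a reaction energy in electronic energy between the separate, relaxed molecules of the two sides at ωB97X-D/def2-TZVP//B3LYP-D3(BJ)/def2-SVP in the gas phase that comes to -72.1 kcal/mol. What remains is a barrier in electronic energy above the separated molecules at ωB97M-V/def2-TZVP//B3LYP-D3(BJ)/def2-SVP in the gas phase that comes to 19.0 kcal/mol, beside a reaction energy in electronic energy between the separate, relaxed molecules of the two sides at ωB97M-V/def2-TZVP//B3LYP-D3(BJ)/def2-SVP in the gas phase that comes to -74.9 kcal/mol. Set against the geometry's own level, in electronic energy in the gas phase, the change from B3LYP-D3(BJ)/def2-SVP to ωB97M-V/def2-TZVP//B3LYP-D3(BJ)/def2-SVP raises the barrier, counted from the separated molecules, by 5.0 kcal/mol.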